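The reaction as drawn is `CC(=O)[N-:1]/[N+:6](C)=[N:8]/C.C[C:9]#[C:3]C(F)F>>CC(=O)[N:1]1[N:6](C)[N:8](C)[C:9](C)=[C:3]1C(F)F`. On the left, N1 carries an acetyl group and a formal negative charge, N6 carries a methyl group and a formal positive charge, and N8, at the other end of the nitrogen chain, carries a methyl group. In the alkyne, C9 bears a methyl group and C3 bears a difluoromethyl group.

As drawn, from left to right, this step is a 1,3-dipolar cycloaddition of an azimine to an alkyne.

Which bonds must form? N8-C9 and N1-C3 are the two new bonds, and they close a five-membered ring of N1, N6, N8, C9 and C3 in the product. N8-N6 drops to a single bond, and C9-C3 is a double bond in the product.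

The saddle point and the minima on both sides were optimised at B3LYP-D3(BJ)/def2-SVP, and every other level below is a single point on those geometries. How high is the barrier at the geometry's own level, and how far does the number differ from level to level?

Here the level is B3LYP-D3(BJ)/def2-SVP in the gas phase, energies are told in electronic energy and a barrier is measured from the complex of the two partners, save where something else is named. The climb from the complex comes out as a 15.1 kcal/mol barrier at B3LYP-D3(BJ)/def2-SVP in the gas phase, in electronic energy, above the complex of the two partners. The whole step has a reaction energy of -52.5 kcal/mol at B3LYP-D3(BJ)/def2-SVP in the gas phase, in electronic energy, between the minima at the two ends of the path.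

What does the calculation give when the dispersion term is taken off and the basis set stays? The saddle point now stands at a 17.4 kcal/mol barrier at B3LYP/def2-SVP//B3LYP-D3(BJ)/def2-SVP in the gas phase, in electronic energy, above the complex of the two partners. The step as a whole comes to a reaction energy of -50.7 kcal/mol at B3LYP/def2-SVP//B3LYP-D3(BJ)/def2-SVP in the gas phase, in electronic energy, between the minima at the two ends of the path. For this pair, from B3LYP-D3(BJ)/def2-SVP to B3LYP/def2-SVP//B3LYP-D3(BJ)/def2-SVP the barrier, counted from the complex of the two partners, rises by 2.3 kcal/mol; both barriers are in electronic energy in the gas phase.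

Now the basis set changes, with the dispersion term still off. What are the numbers on the same structures? The step has a 16.7 kcal/mol barrier at B3LYP/6-31G(d)//B3LYP-D3(BJ)/def2-SVP in the gas phase, in electronic energy, above the complex of the two partners. Across the path stands a reaction energy of -48.7 kcal/mol at B3LYP/6-31G(d)//B3LYP-D3(BJ)/def2-SVP in the gas phase, in electronic energy, between the minima at the two ends of the path. For this pair, from B3LYP-D3(BJ)/def2-SVP to B3LYP/6-31G(d)//B3LYP-D3(BJ)/def2-SVP the barrier, counted from the complex of the two partners, rises by 1.6 kcal/mol; both barriers are in electronic energy in the gas phase.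

Next the dispersion term returns, and the basis set changes once more. What then? The calculation arrives at a 16.7 kcal/mol barrier at B3LYP-D3(BJ)/def2-TZVP//B3LYP-D3(BJ)/def2-SVP in the gas phase, in electronic energy, above the complex of the two partners. The two ends of the step are separated by a reaction energy of -45.2 kcal/mol at B3LYP-D3(BJ)/def2-TZVP//B3LYP-D3(BJ)/def2-SVP in the gas phase, in electronic energy, between the minima at the two ends of the path. Here, from B3LYP-D3(BJ)/def2-SVP to B3LYP-D3(BJ)/def2-TZVP//B3LYP-D3(BJ)/def2-SVP the barrier, counted from the complex of the two partners, rises by 1.6 kcal/mol; both barriers are in electronic energy in the gas phase.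

That leaves two other functionals, each with its own basis set. What does the first of them give? The saddle point lies at a 17.1 kcal/mol barrier at M06-2X/6-311+G(d,p)//B3LYP-D3(BJ)/def2-SVP in the gas phase, in electronic energy, above the complex of the two partners. The step overall has a reaction energy of -51.9 kcal/mol at M06-2X/6-311+G(d,p)//B3LYP-D3(BJ)/def2-SVP in the gas phase, in electronic energy, between the minima at the two ends of the path. Here, from B3LYP-D3(BJ)/def2-SVP to M06-2X/6-311+G(d,p)//B3LYP-D3(BJ)/def2-SVP the barrier, counted from the complex of the two partners, rises by 2.0 kcal/mol; both barriers are in electronic energy in the gas phase.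

And the second of them? The calculation places the saddle point at a 19.3 kcal/mol barrier at ωB97X-D/def2-TZVP//B3LYP-D3(BJ)/def2-SVP in the gas phase, in electronic energy, above the complex of the two partners. The whole step comes to a reaction energy of -52.5 kcal/mol at ωB97X-D/def2-TZVP//B3LYP-D3(BJ)/def2-SVP in the gas phase, in electronic energy, between the minima at the two ends of the path. Finally, from B3LYP-D3(BJ)/def2-SVP to ωB97X-D/def2-TZVP//B3LYP-D3(BJ)/def2-SVP the barrier, counted from the complex of the two partners, rises by 4.2 kcal/mol; both barriers are in electronic energy in the gas phase.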